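`CC(=O)C[CH2:1][c:5]1[n:3][o:6][c:7](=O)[o:2]1`

Note to self, dioxazolone step. C5 is the ring carbon that carries the side chain, and that chain is bonded to it through C1, a methylene end. Two bonds along from C1 stands the ketone carbon. C5 has N3 and O2 as its ring neighbours, N3 is bonded to O6, and O6 and O2 both sit on C7, which also holds the exocyclic carbonyl oxygen. The ring is five-membered.

The reaction as drawn: `CC(=O)C[CH2:1][c:5]1[n:3][o:6][c:7](=O)[o:2]1>>CC(=O)C[CH2:1][N:3]=[C:5]=[O:2].O=[C:7]=[O:6]`.

The step drawn here, read from left to right, is a loss of carbon dioxide from a dioxazolone to an isocyanate (the Lossen type).

Reading the two sides, C1-N3 forms, and C1-C5, N3-O6 and C7-O2 break. C5-O2 rises to a double bond, and so does O6-C7, which leaves with the exocyclic oxygen as carbon dioxide.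

Now the forecast from the structures alone. The forecaster reasoned that N3-O6 would be the weak link and the natural place for cleavage to begin. The forecaster judged a primary alkyl carbon like C1 a mediocre migrator. It expected little help from the remote ketone. The barrier should then sit at the higher end of what such a step demands. The forecaster reasoned that N3-O6 must stretch and C1-C5 must partly break before C1-N3 is well formed. The forecaster pictured a ring with a weak nitrogen-oxygen bond traded for carbon dioxide and a cumulated isocyanate. That trade should make the reaction energy negative.

How high is the saddle point? First the convention: barriers are counted from the reactant at its lowest located minimum; unless something else is named they are given in electronic energy, in the gas phase, at ωB97M-V/def2-TZVP//B3LYP-D3(BJ)/def2-SVP. The calculation finds a barrier of 43.0 kcal/mol in electronic energy above the reactant at its lowest located minimum at ωB97M-V/def2-TZVP//B3LYP-D3(BJ)/def2-SVP in the gas phase. On the height of this saddle point, the blind forecast of 36.0 kcal/mol for the barrier in electronic energy above the reactant at its lowest located minimum at ωB97M-V/def2-TZVP//B3LYP-D3(BJ)/def2-SVP in the gas phase came out 7.0 kcal/mol too low.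

The path also has a minimum of its own at the reactant end, and that is a second starting point. Counted from there, the saddle point stands at a barrier of 41.9 kcal/mol in electronic energy above the minimum at the reactant end of the path at ωB97M-V/def2-TZVP//B3LYP-D3(BJ)/def2-SVP in the gas phase.

Next, the same structures under other levels. Keeping the structures of the saddle point and of the minima on both sides as B3LYP-D3(BJ)/def2-SVP gave them, the barrier in electronic energy above the reactant at its lowest located minimum in the gas phase is 39.7 kcal/mol at B3LYP-D3(BJ)/def2-SVP, 44.5 kcal/mol at M06-2X/6-311+G(d,p), 49.9 kcal/mol at M06-2X/6-31G(d), 47.3 kcal/mol at PBE0-D3(BJ)/def2-SVP and 43.0 kcal/mol at ωB97M-V/def2-TZVP. Now each shift against the level that made the geometries. Set against B3LYP-D3(BJ)/def2-SVP, M06-2X/6-311+G(d,p)//B3LYP-D3(BJ)/def2-SVP raises the barrier, counted from the reactant at its lowest located minimum, by 4.8 kcal/mol, both in electronic energy in the gas phase. Then, set against B3LYP-D3(BJ)/def2-SVP, M06-2X/6-31G(d)//B3LYP-D3(BJ)/def2-SVP raises the barrier, counted from the reactant at its lowest located minimum, by 10.2 kcal/mol, both in electronic energy in the gas phase. Last of the three, set against B3LYP-D3(BJ)/def2-SVP, PBE0-D3(BJ)/def2-SVP//B3LYP-D3(BJ)/def2-SVP raises the barrier, counted from the reactant at its lowest located minimum, by 7.6 kcal/mol, both in electronic energy in the gas phase.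

Where does the step lead? The path ends with a -38.6 kcal/mol reaction energy in electronic energy between the minima at the two ends of the path at ωB97M-V/def2-TZVP//B3LYP-D3(BJ)/def2-SVP in the gas phase. The geometry's own level gives a -44.0 kcal/mol reaction energy in electronic energy between the minima at the two ends of the path at B3LYP-D3(BJ)/def2-SVP in the gas phase. The separate molecules give a -35.4 kcal/mol reaction energy in electronic energy between the separate, relaxed molecules of the two sides at ωB97M-V/def2-TZVP//B3LYP-D3(BJ)/def2-SVP in the gas phase. The blind forecast of -52.0 kcal/mol for the reaction energy in electronic energy between the separate, relaxed molecules of the two sides at ωB97M-V/def2-TZVP//B3LYP-D3(BJ)/def2-SVP in the gas phase came out 16.6 kcal/mol too low.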